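The 4-methoxyphenyl member: `COc1ccc([C@@H:9]2[CH:6]=[CH:1][O:7]2)cc1>>COc1ccc(/[CH:9]=[CH:6]/[CH:1]=[O:7])cc1`

The trimethylsilyl member: `C[Si](C)(C)[C@H:9]1[CH:6]=[CH:1][O:7]1>>C[Si](C)(C)/[CH:9]=[CH:6]/[CH:1]=[O:7]`

Read from left to right, both reactions drawn here are of one class: each is a four-electron ring opening of a 2H-oxete.

The single change between the two structures is the group on C9: a 4-methoxyphenyl ring in one, a trimethylsilyl group in the other. Everything else in the two reactants is identical. Each reactant is a four-membered ring of three carbons and one oxygen, with a carbon-carbon double bond in the ring. Going round it: O7 is bonded to C1 and C9, C1 is double-bonded to C6, and C6 is bonded to C9. C9 is the saturated ring carbon and carries one hydrogen plus the varied group. In the 4-methoxyphenyl member, C9 is bonded to a carbon of a benzene ring, with the methoxy group para to that carbon. In the trimethylsilyl member, C9 is bonded to a silicon atom bearing three methyl groups.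

For both reactions, O7-C9 breaks and the ring opens; no bond forms between atoms that were apart. C9, the atom bearing the group, is one end of that breaking bond. Along the chain, O7-C1 rises to a double bond, C6-C9 rises to a double bond and C1-C6 drops to a single bond. Each product is an open-chain unsaturated aldehyde: C1 is the aldehyde carbon, O7 its oxygen, and the C6-C9 double bond is trans as drawn, with the group still on C9.

The geometries come from B3LYP-D3(BJ)/def2-SVP for both levels; which barrier is the lower is said only for gaps over 1.0 kcal/mol; every barrier below is an electronic energy in the gas phase; either member's barrier starts from the reactant at its lowest located minimum.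

At M06-2X/def2-TZVP, the 4-methoxyphenyl member has a barrier of 21.1 kcal/mol and the trimethylsilyl member one of 31.4 kcal/mol: the two lie 10.3 kcal/mol apart, and the 4-methoxyphenyl member has the lower barrier.

At ωB97M-V/def2-TZVP the calculation gives 18.8 kcal/mol for the 4-methoxyphenyl member and 28.3 kcal/mol for the trimethylsilyl member; the 4-methoxyphenyl member's is the lower by 9.5 kcal/mol.

With the change of level the 4-methoxyphenyl member's barrier moves by -2.3 kcal/mol and the trimethylsilyl member's by -3.1 kcal/mol; with its sign, as the trimethylsilyl member's barrier less the 4-methoxyphenyl member's, the gap reads +10.3 kcal/mol and then +9.5 kcal/mol: a move of 0.8 kcal/mol.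

Among 368 counted pairs that 264 reactions of the class form, a barrier's move has a median size of 2.6 kcal/mol, a gap's move one of 0.2 kcal/mol, and eight of ten gaps move by no more than 0.4 kcal/mol; 296 of the pairs have a gap that is called at M06-2X/def2-TZVP: at ωB97M-V/def2-TZVP the order is kept in 288 of these, turned round in none and too close to call in 8; this pair is one of those counted.

Turning to a further pair of the class, take the gap at M06-2X/def2-TZVP as the estimate of the gap at ωB97M-V/def2-TZVP, usually to within 0.4 kcal/mol; a barrier by itself moves by 2.6 kcal/mol in the median, at least twice as far as a gap (0.2 kcal/mol); these numbers are on the change of level alone, not on how true either level is.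

The gap of this pair moves by 0.8 kcal/mol, which lies beyond the 0.4 kcal/mol that covers eight cases of ten; the pair's order holds: the 4-methoxyphenyl member has the lower barrier at M06-2X/def2-TZVP and at ωB97M-V/def2-TZVP.

How often such an estimate holds was counted on some computed cases of the class; for further cases it may hold less often.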